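As drawn, the reactant `[H]/[N:7]=[C:3](\C)N[C:2]#[CH:1]` is an amidine with an ethynyl group on one of its nitrogens. C3 carries a methyl group, a double bond to N7 and a single bond to the second nitrogen. N7 bears one hydrogen. The second nitrogen, which also bears a hydrogen, is joined to C2, and C2 is triply bonded to C1, the terminal carbon with its own hydrogen. In the product `C[c-:3]1[nH+][c-:2][cH:1][nH+:7]1` these atoms make up a five-membered ring with two protonated nitrogens, each drawn with a positive charge, while C3 and C2 are drawn with negative charges. The one new bond is N7-C1, which forms. Nothing breaks, and the hydrogens stay where they were.

From the structures alone the forecaster expected a demanding closure. It reasoned that reaching the outer end of a triple bond would force the alkyne to bend while N7 still keeps its hydrogen and its double bond to C3. The forecaster argued that the nitrogen on C2 should push electron density toward C1, so that N7 would find an unwilling partner there. The methyl group was thought to matter hardly at all. The forecaster judged that the ring would have to be largely assembled ahead of any stabilisation from delocalisation in the product, so the transition state should be late. With one bond forming and no proton transfer coupled to it, the path was expected to pass through its one transition state in a single stage.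

Two conventions come ahead of the numbers. On energies, what follows is electronic energy at B3LYP-D3(BJ)/def2-SVP in the gas phase wherever nothing else is named, with each barrier counted from the minimum at the reactant end of the path. On bonding, by bond order is meant the Wiberg bond order in the IAO basis.

The quantity to watch along the path is the separation of N7 from C1. Near the reactant end, at 3% of the stretch of the path in which the bonds change the electronic energy at B3LYP-D3(BJ)/def2-SVP in the gas phase is 13.5 kcal/mol above the minimum at the reactant end of the path, with N7-C1 at 2.56 Å (bond order 0.10). The next place to look is just past the top of the profile, where the same contact can be read again: at 49% of that stretch the energy is 18.6 kcal/mol, with N7-C1 at 2.06 Å (bond order 0.41).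

The top of the profile itself corresponds to a barrier of 18.7 kcal/mol in electronic energy above the minimum at the reactant end of the path at B3LYP-D3(BJ)/def2-SVP in the gas phase. A single-point evaluation on the same geometries yields a barrier of 20.4 kcal/mol in electronic energy above the minimum at the reactant end of the path at ωB97M-V/def2-TZVP//B3LYP-D3(BJ)/def2-SVP in the gas phase. As to the height, the blind forecast of 28.0 kcal/mol for the barrier in electronic energy above the minimum at the reactant end of the path at B3LYP-D3(BJ)/def2-SVP in the gas phase was 9.3 kcal/mol too high.

Where the saddle point lies along the bond changes is a separate matter: the blind forecast that the transition state would be late does not hold: judged by how far the bond changes have come, the transition state is early. The forecast that the path would run in one stage holds: the path has a single stage.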